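The reactant `C=[C:8](C)[C:3](=[O:5])/[C:2](C)=N\O` is an open-chain ketone: its carbonyl carbon C3, double-bonded to O5, stands between C2 and C8. C8 is the inner alkene carbon of an isopropenyl group and bears a methyl group and a methylene end. C2 is the carbon of an oxime and bears a methyl group and a double bond to the nitrogen, which carries the hydroxyl group. C2, C3 and C8 carry no hydrogen. The reaction as drawn is `C=[C:8](C)[C:3](=[O:5])/[C:2](C)=N\O>>[O+:5]#[C-:3].C=[C:8](C)/[C:2](C)=N\O`. A carbon-carbon bond forms, two carbon-carbon bonds break and a carbon-oxygen double bond becomes a triple bond: this pattern the step shares with the other members of its class, steps that start from one molecule, all from two public data sets, all recomputed at one level. The class takes in which changing bonds share an atom and leaves out all else in a structure; in size the members go up to 10 non-hydrogen atoms. One molecule gives two here, and three of the changing bonds meet at C3. C3-C2 breaks and C3-C8 breaks, which leaves O5 as the only neighbour of C3. C3-O5 rises to a triple bond, and the carbonyl group departs as carbon monoxide, `[C-:3]#[O+:5]`, drawn with a formal negative charge on C3 and a formal positive charge on O5. C2-C8 is the new bond in the second product, `C=[C:8](C)/[C:2](C)=N\O`, in which the alkene and the oxime double bond are joined directly through it. At the saddle point, C2, C3 and C8 form a ring of three atoms, and O5 lies outside that ring. In this class one molecule passes through the saddle point; level, geometries and harmonic frequencies: B3LYP-D3(BJ)/def2-SVP; an ideal gas, 298.15 K, 1 atm; barriers count from the minimum at the reactant end of the path. From electronic to Gibbs free energy a barrier adds three changes: zero-point energy, thermal enthalpy, and entropy times minus the temperature. This step's barrier is 80.5 kcal/mol in electronic energy and 77.4 kcal/mol in free energy: a correction of -3.1 kcal/mol. -0.3 kcal/mol is the entropy term by itself: translation and nearly all rotation of the single molecule carry through to the saddle point unchanged. Counted over 36 of the class's steps, the correction has a median of -3.1 kcal/mol; the middle four fifths reach from -4.4 kcal/mol to -2.2 kcal/mol; the step told here lies inside that range. The rule to carry over: electronic barrier less 3.1 kcal/mol gives the barrier in free energy, within 1.3 kcal/mol for at least four in five counted steps. On this step the rule predicts 77.4 kcal/mol, the calculation finds 77.4 kcal/mol, 0.0 kcal/mol away, inside the margin.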